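`CC(=O)[CH2:9][C@H:2](c1ccccc1)[O:1][C:7](C)=[O:3]>>CC(=O)/[CH:9]=[CH:2]\c1ccccc1.C[C:7](=[O:1])[OH:3]`

`CC(=O)[CH2:9][C@@H:2](C(F)(F)F)[O:1][C:7](C)=[O:3]>>CC(=O)/[CH:9]=[CH:2]\C(F)(F)F.C[C:7](=[O:1])[OH:3]`

Read from left to right, both reactions drawn here are of one class: each is an ester pyrolysis (syn elimination of an acid from a carboxylic or carbonic ester).

One change separates the two structures: C2 carries a phenyl ring in the phenyl member and a trifluoromethyl group in the trifluoromethyl member. Each reactant is a methyl ketone whose carbonyl carbon is bonded to the methylene carbon C9. C9 is bonded to C2, and C2 carries a hydrogen, the varied group and the ester oxygen O1 of an acetate. In that ester, O1 is bonded to C7, C7 is double-bonded to O3, and C7 also carries a methyl group. Now the bond changes, the same in both members. H9 is one of the two hydrogens on C9. H9-O3 forms, H9-C9 breaks and C2-O1 breaks. C9-C2 rises to a double bond, C7-O3 drops to a single bond and O1-C7 rises to a double bond. Note for later: the reacting atoms H9, C9, C2, O1, C7 and O3 form a ring of six atoms at the transition state. The varied group sits directly on C2, a reacting atom: the carbon that gives up its bond to O1 and takes on the double bond to C9. The ketone carbonyl sits on C9. One molecule gives two products: acetic acid, with the former H9 now on O3, and an unsaturated methyl ketone with the varied group on C2, drawn cis to the acetyl group across C9-C2.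

Both kinds of energy are computed on one set of geometries, optimised at B3LYP-D3(BJ)/def2-SVP, with the harmonic frequencies from there; all barriers here come from one level, B3LYP-D3(BJ)/def2-SVP, in the gas phase; which barrier is the lower is said only for gaps over 1.0 kcal/mol; either member's barrier starts from the reactant at its lowest located minimum; the free energies are for 298.15 K, each molecule taken as an ideal gas at 1 atm.

The phenyl member's barrier stands at 40.2 kcal/mol and the trifluoromethyl member's at 45.5 kcal/mol in electronic energy; the phenyl member's is the lower by 5.3 kcal/mol.

In free energy the calculation gives 34.7 kcal/mol for the phenyl member and 42.9 kcal/mol for the trifluoromethyl member, a gap of 8.2 kcal/mol with the phenyl member as the lower.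

With the change of the kind of energy the phenyl member's barrier moves by -5.5 kcal/mol and the trifluoromethyl member's by -2.6 kcal/mol; with its sign, as the trifluoromethyl member's barrier less the phenyl member's, the gap reads +5.3 kcal/mol and then +8.2 kcal/mol: a move of 2.9 kcal/mol.

Among 195 counted pairs that 216 reactions of the class form, barriers move by 4.7 kcal/mol in the median, gaps by 0.5 kcal/mol, each taken without its sign; in eight of ten pairs the gap moves by 1.1 kcal/mol at most; counted over the 136 pairs whose gap is called in electronic energy: the same order in free energy in 125, the other order in none, too close to call in 11; this pair is one of those counted.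

Where a further pair of the class comes in, carry the gap over from electronic energy to free energy unchanged and allow 1.1 kcal/mol, which covers eight cases of ten; a barrier by itself moves by 4.7 kcal/mol in the median, at least twice as far as a gap (0.5 kcal/mol); the 1.1 kcal/mol comes from the spread of the gaps' moves and says nothing of the error of the harmonic treatment.

Worked on this pair: a move of 2.9 kcal/mol, beyond the allowance of 1.1 kcal/mol; the phenyl member has the lower barrier in electronic energy and in free energy alike: the order holds.

How often such an estimate holds was counted on some computed cases of the class; for further cases it may hold less often.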